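Notes on the fragmentation of `C[C:7](C)([OH:8])[CH:2](N)[CH:4]=O` into `C[C:7](C)=[CH:2]N` and `O=[CH:4][OH:8]`. On seeing the structures, the forecaster thought at once of the small ring that the reacting atoms have to make. The forecaster reasoned that a ring of C7, C2, C4 and O8, with the hydroxyl oxygen handed from one carbon to another, should be an awkward arrangement and should cost a good deal of energy.

For my own bookkeeping, here is the labelled reaction: `C[C:7](C)([OH:8])[CH:2](N)[CH:4]=O>>C[C:7](C)=[CH:2]N.O=[CH:4][OH:8]`. Read off the drawing: C7 carries two methyl groups and the hydroxyl oxygen O8, C2 carries the amino group, and C4 is the aldehyde carbon. Between reactant and products, C4-O8 forms, C2-C4 breaks, C7-O8 breaks, and C7-C2 rises to a double bond.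

The forecaster then argued that the substituents should ease things. It reasoned that C7, with its two methyl groups, could bear positive charge as its bond to oxygen loosens. The amino group on C2 was expected to feed electron density into the new double bond. The aldehyde carbon C4 was expected to accept the incoming oxygen readily. The forecaster concluded that this push and pull should bring the barrier down from what an unsubstituted shift of this kind would demand, but that it could not remove the cost of the small ring. For the geometry, the forecaster pictured both breaking bonds as stretched to a like degree, with C7-O8 expected to be slightly the shorter of the two. With breaking and making thought to be in balance, the forecaster judged that the transition state would be neither reactant-like nor product-like but central.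

The RGD1 data set reports no path followed from this saddle point at a DFT level; it assigned the saddle point to this reaction with a trained classifier. The saddle point and the energies are the set's: electronic energies at B3LYP-D3/TZVP in the gas phase, each side as the set optimised it, each molecule on its own. Ours, at B3LYP-D3(BJ)/def2-SVP on the set's geometries, are the bond orders (Wiberg, IAO basis) and the IAO charges.

Geometry comes before energy in these notes. The optimised saddle point has C2-C4 at 1.71 Å at the transition state. On that carbon-carbon distance, the forecast of 2.05 Å for C2-C4 was 0.34 Å too long. The bond from the tertiary carbon to oxygen is next, and the saddle point shows C7-O8 at 2.05 Å. The forecast of 1.95 Å for C7-O8 was 0.10 Å too short, which counts as a hit. But the guess that C7-O8 would be the shorter breaking bond did not hold, and the two bonds are stretched less evenly than forecast. The new bond to the aldehyde carbon appears as C4-O8 at 1.64 Å.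

Now the bond orders, which say how much of each bond is there. For the two breaking bonds, the bond order of C7-O8 at the transition state, 0.30, is smaller than that of C2-C4, 0.68. The forming bond shows a C4-O8 bond order of 0.62 at the transition state, and the bond that becomes the alkene shows a C7-C2 bond order of 1.16. Turned into shares of the whole change: C7-O8 has made 69% of its change in bond order, and C2-C4 has made 29% of its change in bond order. For the forming bond, C4-O8 has made 56% of its change in bond order. Worth noting for later: C7-O8 is further along than C2-C4 at the transition state, and at the transition state, C4-O8 is further along than C2-C4. Averaged, the three forming and breaking bonds have made 51% of their change in bond order on average at the transition state. As to where the saddle point sits between the two sides, the blind forecast that the transition state would be central holds: the transition state is central.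

Energies go at the bottom of the page. The two sides differ by a reaction energy of 3.2 kcal/mol. For the back reaction the calculation finds a reverse barrier of 49.3 kcal/mol above the separate products. In the forward direction there is a barrier above the reactant that comes to 52.4 kcal/mol. Against this number, the blind forecast of 44.0 kcal/mol for the barrier was 8.4 kcal/mol too low.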